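`C/[N:7]=[N+:2](\C)[N-:8]c1cccc(F)c1.FC(F)(F)[C:3]#[CH:5]>>C[N:7]1[N:2](C)[N:8](c2cccc(F)c2)[C:3](C(F)(F)F)=[CH:5]1`

`C/[N:7]=[N+:2](\C)[N-:8]c1cccc(F)c1.C[C:3]#[CH:5]>>C[N:7]1[N:2](C)[N:8](c2cccc(F)c2)[C:3](C)=[CH:5]1`

As drawn, from left to right, either reaction is a 1,3-dipolar cycloaddition of an azimine to an alkyne.

The two drawings differ at one spot: C3 of the alkyne carries a trifluoromethyl group in the trifluoromethyl member and a methyl group in the methyl member. The alkyne is trifluoropropyne in the trifluoromethyl member and propyne in the methyl member, and in both its other end, C5, carries one hydrogen. The azimine partner is the same molecule in both: a chain of three nitrogens, N7, N2 and N8. N7 carries a methyl group and is double-bonded to N2. N2 carries the formal positive charge and a second methyl group. N8 carries the formal negative charge and a phenyl ring with a fluorine meta to the nitrogen.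

In both members two bonds form: N7-C5 forms at the hydrogen-bearing end of the alkyne, and N8-C3 forms at its substituted end. No bond breaks. N7-N2 drops to a single bond, and C5-C3 drops to a double bond. The changed group stands directly on a reacting atom: C3 gains a bond to N8 and keeps its trifluoromethyl or methyl group. Each product is a neutral five-membered ring of N7, N2, N8, C3 and C5, with three nitrogens in a row and a double bond between the two carbons. The two products differ only in the group on C3.

No lower barrier is named where the two lie within 1.0 kcal/mol; for either member a barrier is the height above the separated molecules; the numbers compared are barriers at B3LYP-D3(BJ)/def2-SVP in the gas phase; the geometries come from B3LYP-D3(BJ)/def2-SVP for both kinds of energy, the harmonic frequencies from the same level; zero-point-corrected means that the zero-point energy of the harmonic vibrations is added to the electronic energy.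

For the trifluoromethyl member the barrier in electronic energy is 4.1 kcal/mol, for the methyl member it is 11.7 kcal/mol; between the two lies a gap of 7.6 kcal/mol, the trifluoromethyl member being the lower.

The trifluoromethyl member's barrier stands at 5.0 kcal/mol and the methyl member's at 12.8 kcal/mol in the zero-point-corrected energy: the trifluoromethyl member has the lower barrier, by 7.8 kcal/mol.

The trifluoromethyl member's barrier moves by +0.9 kcal/mol from electronic energy to the zero-point-corrected energy, the methyl member's by +1.1 kcal/mol; the gap, the methyl member's barrier less the trifluoromethyl member's, goes from +7.6 kcal/mol to +7.8 kcal/mol: a move of 0.2 kcal/mol.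

Over 532 counted pairs, made of 359 reactions of this class, 0.9 kcal/mol is the median size of a barrier's move and 0.2 kcal/mol that of a gap's; eight of ten gaps move by 0.3 kcal/mol or less; the order that is called in electronic energy, in 355 pairs, stands in the zero-point-corrected energy in 342, is turned round in none and is too close to call in 13; this pair is among those counted.

As for a further pair of this class, the estimate of the gap in the zero-point-corrected energy is the gap in electronic energy, to within 0.3 kcal/mol in eight cases of ten; a barrier by itself moves by 0.9 kcal/mol in the median, at least twice as far as a gap (0.2 kcal/mol); none of these numbers says how accurate the harmonic treatment is.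

For this pair the gap's move is 0.2 kcal/mol: within the 0.3 kcal/mol that covers eight cases of ten; and the order stands: the lower barrier is the trifluoromethyl member's in electronic energy and in the zero-point-corrected energy.

How often such an estimate holds was counted on some computed cases of the class; for further cases it may hold less often.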